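Which groups sit on or next to the reacting atoms in `CO[C+]([CH:8]=[CH2:1])/[CH:6]=[CH:3]/C>>COC1=[CH:6][C@@H:3](C)[CH2:1][CH+:8]1`? The reactant is a cation on an open chain of five carbons. Its formal charge stands on the central carbon of that chain, which has no label of its own and carries a methoxy group. That central carbon is bonded to C8 on one side and to C6 on the other, and the methoxy group sits next to both of them. C8 carries one hydrogen and is double-bonded to C1, a methylene end with two hydrogens and no other group. C6 carries one hydrogen and is double-bonded to C3, and C3 carries one hydrogen and a methyl group. The double bond between C6 and C3 is drawn trans. One end of the chain is a bare methylene, and the other end bears a methyl group.

The step drawn here, read from left to right, is a 4 pi electrocyclic ring closure of a pentadienyl cation.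

Which bonds change between the drawn ends of the step? C1 and C3 are the two end carbons of the chain, and C1-C3 forms. It is the one new bond of the step. C1-C8 drops to a single bond. C6-C3 drops to a single bond. No bond breaks.

What does the product look like as drawn? It is a cation built on a five-membered carbon ring. Going round, the ring atoms are the methoxy-bearing carbon, C6, C3, C1 and C8. The double bond of the product is drawn between the methoxy-bearing carbon and C6. The formal charge is drawn on C8, which keeps its one hydrogen.

What stands at each end of the new bond? C1 is now a ring methylene, joined to C8 and C3, and it carries no group beyond its two hydrogens. C3 keeps its hydrogen and its methyl group and is now a stereocentre, drawn with one configuration. The methoxy-bearing carbon stands one atom away from each end of the new bond: C6 lies between it and C3, and C8 lies between it and C1.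

Counted from the minimum at the reactant end of the path, the energies are electronic, at B3LYP-D3(BJ)/def2-SVP in the gas phase; how far a bond has come is measured by the share made of its change in Wiberg bond order from end to end of the path. 21.6 kcal/mol is the barrier, +5.2 kcal/mol the reaction energy. The saddle point has C1-C3 at 2.02 Å (bond order 0.48).

The 180 steps of its class, computed alike, have a median of 29% for how far the forming bond has come at the saddle point, and eight of ten lie between 21% and 43%; here it is 47%: this step lies over the upper end of that span. Of these steps the half with a reaction energy of -21.1 kcal/mol or under has its saddle points at a median of 25%, the other half at 38%: in this class the bonds have come less far at the saddle points of the more downhill steps; this step is of the less downhill half. Its class beside two others computed alike, in the order of their median reaction energies; each gives that median and the median of how far the bonds have come at the saddle points: a gas-phase insertion of a singlet carbene into the O-H bond of a single alcohol molecule, 84 steps: -62.1 kcal/mol, 50%; this step's class, 180 steps: -21.1 kcal/mol, 29%; a [1,7]-sigmatropic hydrogen shift, 344 steps: -0.8 kcal/mol, 50%. A next step of this step's class has 14 points to allow for around the class's median: eight of ten or more of its steps keep within that; less far the more downhill that next step is.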